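Start with the drawing: `CC(C)c1cc[c:3]([O:2][C:6](C)=[S:9])cc1>>CC(C)c1cc[c:3]([S:9][C:6](C)=[O:2])cc1`. As drawn, from left to right, this step is a 1,3 shift of an aryl group from oxygen to sulfur in O-aryl thiono compounds. On the left, the ring carbon C3 carries O2, and O2 is the link to C6. C6 carries a methyl group and a double bond to S9, and S9 is bonded to C6 alone. The two ring positions next to C3 each bear a hydrogen, and the position straight across the ring from C3 bears an isopropyl group. O2 and S9 both sit on C6, so the four reacting atoms C3, O2, C6 and S9 form an open chain with S9 at its free end. C3-O2 breaks and C3-S9 forms, which puts the aryl group on the atom at the far end of that chain. C6-S9 drops to a single bond and O2-C6 rises to a double bond. New in the product is a carbonyl group at C6, with sulfur as the link to the ring. On geometries from B3LYP-D3(BJ)/def2-SVP throughout: electronic energies in the gas phase, with barriers from the reactant at its lowest located minimum. From B3LYP-D3(BJ)/def2-SVP to ωB97M-V/def2-TZVP this step's barrier goes from 42.5 kcal/mol to 44.7 kcal/mol: by +2.2 kcal/mol. In its class 253 steps are computed alike, median move +1.6 kcal/mol; eight of ten of those steps lie between +1.0 kcal/mol and +2.2 kcal/mol: this step lies at the upper edge of that span. Take the barrier at B3LYP-D3(BJ)/def2-SVP of a next step computed alike and add the median of its class; the barrier at ωB97M-V/def2-TZVP should lie within 0.6 kcal/mol of that: no fewer than eight of ten counted steps lay within the allowance. The bare distance between this step's two barriers is 2.2 kcal/mol; after the median is added the sum, 44.1 kcal/mol, stands 0.6 kcal/mol away, within the allowance. None of the 253 steps counted is this step.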